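Notes to self on the ester shift around a substituted ring. The reactant `CO[C:5](=O)[C@@:1]1(C)[CH:3]=[CH:2][CH:7]=[C:6]1CC#N` is a five-membered carbon ring with two double bonds. Start at C1, the quaternary ring carbon: it carries a methyl group and the ester group, and the ester is attached through its carbonyl carbon, C5. C1 has two ring neighbours. C6 bears the cyanomethyl group and is doubly bonded to C7. C3 bears a hydrogen and is doubly bonded to C2. C2 and C7 each bear a hydrogen and no group.

The ester can move from C1 to either neighbour, so the fork is about where C5 lands. The shift onto the substituted carbon is written `CO[C:5](=O)[C@@:1]1(C)[CH:3]=[CH:2][CH:7]=[C:6]1CC#N>>CO[C:5](=O)[C@@:6]1(CC#N)[C:1](C)=[CH:3][CH:2]=[CH:7]1`. Here C5-C6 forms and C5-C1 breaks. C1-C3 and C7-C2 rise to double bonds, while C6-C7 and C2-C3 drop to single bonds. C6 in the product `COC(=O)[C@]1(CC#N)C=CC=C1C` holds the ester and the cyanomethyl group side by side. The shift away from the group is written `CO[C:5](=O)[C@@:1]1(C)[CH:3]=[CH:2][CH:7]=[C:6]1CC#N>>CO[C:5](=O)[C@@H:3]1[C:1](C)=[C:6](CC#N)[CH:7]=[CH:2]1`. Here C5-C3 forms and C5-C1 breaks. C1-C6 and C2-C7 rise to double bonds, while C3-C2 and C7-C6 drop to single bonds. C3 in the product `CO[C:5](=O)[C@H:3]1[CH:2]=[CH:7][C:6](CC#N)=[C:1]1C` holds the ester and its hydrogen. Each path makes one bond and breaks one, and it is the same bond that breaks. In both products C1 keeps the methyl group and sits in a ring double bond.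

From the structures one would expect the cyanomethyl group to give no electronic reason to choose, since it would sit on the ring in both transition states. The forecaster reasoned that the difference would lie at the receiving carbon. The forecaster reasoned that a bond to C6 would turn a carbon already holding a substituent into a quaternary center. It reasoned that the methyl group left on C1 would stand close to the forming bond. The forecaster pictured the ester arriving at C3 over a terminus that would hold just a hydrogen. The forecaster expected that the shift away from the group would have the lower barrier. It also guessed the size of the gap between the two barriers in that path's favour.

Energies are given in electronic energy at ωB97M-V/def2-TZVP//B3LYP-D3(BJ)/def2-SVP in the gas phase, unless something else is named, and a barrier is counted from the reactant at its lowest located minimum. The blind forecast that the shift away from the group path would have the lower barrier holds: the barrier in electronic energy above the reactant at its lowest located minimum at ωB97M-V/def2-TZVP//B3LYP-D3(BJ)/def2-SVP in the gas phase on the shift away from the group path, 32.0 kcal/mol, is lower than that on the shift onto the substituted carbon path, 33.9 kcal/mol. Concerning the size of the gap, the blind forecast of 2.5 kcal/mol for the gap by which the shift away from the group path would lie below the other, both barriers taken in electronic energy above the reactant at its lowest located minimum at ωB97M-V/def2-TZVP//B3LYP-D3(BJ)/def2-SVP in the gas phase, came out 0.6 kcal/mol too large, which counts as a hit.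

Now to the saddle points themselves, one path at a time. Bond orders are Wiberg bond orders in the IAO basis and charges are IAO charges, at B3LYP-D3(BJ)/def2-SVP. Take the shift onto the substituted carbon: C5-C6 has made 44% of its change in bond order at the transition state of the shift onto the substituted carbon path, and the ring shows a charge of 0.00 e on C6. Now the shift away from the group: C5-C3 has made 45% of its change in bond order at the transition state of the shift away from the group path, and the ring shows a charge of -0.14 e on C3. As for where along the path these saddle points stand, the transition state is central in both paths. For the breaking bond and its two end atoms, the two paths are about the same in the share of its change in bond order that C5-C1 has made, the charge on C5 and the charge on C1, all at the transition state.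

Back to the energies, both barriers counted from the one reactant. The barrier in electronic energy above the reactant at its lowest located minimum at ωB97M-V/def2-TZVP//B3LYP-D3(BJ)/def2-SVP in the gas phase of the shift onto the substituted carbon path lies 1.9 kcal/mol above that of the shift away from the group path. In the calculation, the shift away from the group path is favoured over the shift onto the substituted carbon path, of the paths computed. Turning to the two product sides, the reaction energy in electronic energy between the separate, relaxed molecules of the two sides at ωB97M-V/def2-TZVP//B3LYP-D3(BJ)/def2-SVP in the gas phase on the shift away from the group path, -1.0 kcal/mol, and that on the shift onto the substituted carbon path, -0.1 kcal/mol, are about the same. A second look comes from the level of the geometries, where the barrier in electronic energy above the reactant at its lowest located minimum at B3LYP-D3(BJ)/def2-SVP in the gas phase on the shift away from the group path, 29.8 kcal/mol, is lower than that on the shift onto the substituted carbon path, 31.1 kcal/mol.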